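`CO[c:3]1[cH:2][cH:7][cH:6]c(=O)[o:9]1.FC(F)(F)[C:10]#[CH:4]`

The groups at the reacting atoms can be read from the drawing: a methoxy group on C3, a hydrogen on C6 beside the ring carbonyl carbon, a trifluoromethyl group on C10 and a hydrogen on C4, in `CO[c:3]1[cH:2][cH:7][cH:6]c(=O)[o:9]1.FC(F)(F)[C:10]#[CH:4]>>CO[C@:3]12[CH:2]=[CH:7][C@H:6](C(=O)[O:9]1)[C:10](C(F)(F)F)=[CH:4]2`. As drawn, from left to right, this step is a Diels-Alder reaction of a 2-pyrone with an alkyne.

Two molecules stand on the left. The pyrone is a single ring of six atoms, five of them carbon and one oxygen. Within that ring, C3 is bonded to O9 and to C2, the sequence runs on through C7 to C6, and the carbonyl carbon links C6 back to O9. The alkyne is a three-carbon molecule, and its triple bond joins C10 to the terminal carbon C4.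

One molecule stands on the right. The two new bonds are C6-C10 and C3-C4, and no pair of atoms bonded on the left is parted on the right. C2-C3 drops to a single bond, and C6-C7 drops to a single bond. C7-C2 rises to a double bond. C10-C4 drops to a double bond. The product is bicyclic, with C3 and C6 as its bridgeheads. Three bridges of two atoms each connect them: C2 with C7, C4 with C10, and O9 with the carbonyl carbon. C3 bears the methoxy group, O9, C2 and C4, while C6 bears its hydrogen, C7, the carbonyl carbon and C10.

The comparison is of electronic energies in the gas phase; by reaction energy is meant the difference between the separate, relaxed molecules of the two sides; one set of geometries, optimised at B3LYP-D3(BJ)/def2-SVP, serves both levels. The reaction energy of this step is -38.1 kcal/mol at B3LYP-D3(BJ)/def2-SVP, -31.3 kcal/mol at B3LYP-D3(BJ)/def2-TZVP; that is a shift of +6.8 kcal/mol. Within the class, over 389 counted steps, the median shift is +7.0 kcal/mol, with eight of ten between +6.3 kcal/mol and +8.0 kcal/mol; among those counted, this step lies inside that span. On a further step of the class, the reaction energy at B3LYP-D3(BJ)/def2-TZVP is estimated as the one at B3LYP-D3(BJ)/def2-SVP plus 7.0 kcal/mol, with a margin of 1.0 kcal/mol (how far that span reaches from its median); that margin is on the change of level alone. Worked on this step, -38.1 kcal/mol plus 7.0 kcal/mol makes -31.1 kcal/mol, against -31.3 kcal/mol at B3LYP-D3(BJ)/def2-TZVP, 0.2 kcal/mol away, inside the margin. B3LYP-D3(BJ)/def2-TZVP puts this step's reaction energy too high: on the same geometries ωB97M-V/def2-TZVP gives -41.6 kcal/mol.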